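`c1ccc([C:4]2=[C:10](C3OCCO3)[C:1](=[O:6])[C:9](=[O:8])[O:3]2)cc1>>[O+:8]#[C-:9].c1ccc([C:4](=[O:3])[C:10](C2OCCO2)=[C:1]=[O:6])cc1`

`O=C(C(F)(F)F)[C:10]1=[C:4](c2ccccc2)[O:3][C:9](=[O:8])[C:1]1=[O:6]>>[O+:8]#[C-:9].O=C(C(F)(F)F)[C:10]([C:4](c1ccccc1)=[O:3])=[C:1]=[O:6]`

The two reactions drawn here belong to one class: read from left to right, each is a loss of carbon monoxide from a furan-2,3-dione to an alpha-oxoketene.

One thing differs between the two structures: the group on C10. The 1,3-dioxolan-2-yl member carries a saturated five-membered ring with two oxygens, joined to C10 through the ring carbon that stands between those oxygens. The trifluoroacetyl member carries a carbonyl group whose carbon is bonded to C10 and to a trifluoromethyl group.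

The rest of the reactant is the same in both: a five-membered ring of O3, C4, C10, C1 and C9. C4 bears a phenyl group and is double-bonded to C10. C1 is a carbonyl carbon with O6 on it. C9 is a second carbonyl carbon, with O8 on it, and sits between C1 and the ring oxygen O3.

Two bonds break in both members, O3-C9 and C9-C1, and none forms. C9 leaves with O8 as carbon monoxide, and the ring is open. In the chain that remains, O3-C4 rises to a double bond, C10-C4 drops to a single bond and C1-C10 rises to a double bond; in the carbon monoxide, C9-O8 rises to a triple bond.

The changed group stands on C10, an atom at neither broken bond. C10 is next to C1, one end of the broken C9-C1 bond. The second product is a ketene: C10 is double-bonded to C1, which holds O6, and C10 also bears the phenyl ketone carbon C4 and the group that varies.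

The geometries come from B3LYP-D3(BJ)/def2-SVP for both levels; electronic energy and the gas phase apply to every barrier here; a barrier means, for both members, the height above the reactant at its lowest located minimum; at 1.0 kcal/mol or less a gap counts as too close to call.

At B3LYP-D3(BJ)/def2-SVP, the 1,3-dioxolan-2-yl member has a barrier of 32.4 kcal/mol and the trifluoroacetyl member one of 30.4 kcal/mol; between the two lies a gap of 2.0 kcal/mol, the trifluoroacetyl member being the lower.

The 1,3-dioxolan-2-yl member comes to a barrier of 31.1 kcal/mol at ωB97M-V/def2-TZVP, the trifluoroacetyl member to one of 26.8 kcal/mol: the two lie 4.3 kcal/mol apart, and the trifluoroacetyl member has the lower barrier.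

Going from B3LYP-D3(BJ)/def2-SVP to ωB97M-V/def2-TZVP, the barrier of the 1,3-dioxolan-2-yl member moves by -1.3 kcal/mol, that of the trifluoroacetyl member by -3.6 kcal/mol: the gap (the trifluoroacetyl member's barrier less the 1,3-dioxolan-2-yl member's) goes from -2.0 kcal/mol to -4.3 kcal/mol and so moves by 2.3 kcal/mol.

With 345 pairs of 238 reactions of this class counted, the sizes of the moves have these medians: 0.7 kcal/mol for a barrier, 0.5 kcal/mol for a gap; for eight of ten gaps the move is 1.9 kcal/mol or less; among the 196 pairs with a called gap at B3LYP-D3(BJ)/def2-SVP the order is the same at ωB97M-V/def2-TZVP for 171, the other way round for 2 and too close to call for 23; the count takes in this pair too.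

When a further pair of the class is taken up, carry the gap over from B3LYP-D3(BJ)/def2-SVP to ωB97M-V/def2-TZVP unchanged and allow 1.9 kcal/mol, which covers eight cases of ten; a barrier by itself moves by 0.7 kcal/mol in the median, more than a gap (0.5 kcal/mol) but less than twice as far; the 1.9 kcal/mol comes from the spread of the gaps' moves and says nothing of the error of either level.

The gap of this pair moves by 2.3 kcal/mol, which lies beyond the 1.9 kcal/mol that covers eight cases of ten; the pair's order holds: the trifluoroacetyl member has the lower barrier at B3LYP-D3(BJ)/def2-SVP and at ωB97M-V/def2-TZVP.

How often such an estimate holds was counted on some computed cases of the class; for further cases it may hold less often.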